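`C/[CH:2]=[CH:8]\[C:7](O)=[C:9](\C)N`

The ring in which the bonds change has four atoms at the saddle point, C2, C8, C7 and C9, and the reaction that passes through it is `C/[CH:2]=[CH:8]\[C:7](O)=[C:9](\C)N>>C[CH:2]1[CH:8]=[C:7](O)[C:9]1(C)N`. A class here gathers steps in which the same bonds change; in this step a carbon-carbon bond forms, a carbon-carbon single bond becomes a double bond and two carbon-carbon double bonds become single bonds; its fellow members are steps that start from one molecule, from a public data set, recomputed here. In the steps of one class the same bonds change and the same ones share an atom; the members have at most 10 non-hydrogen atoms.

The reactant is an open-chain diene with eight non-hydrogen atoms. Its chain of four carbons runs C2, C8, C7, C9, with double bonds between C2 and C8 and between C7 and C9, and a single bond between C8 and C7. C2, one end of the diene, bears a methyl group and a hydrogen. C8 bears one hydrogen and C7 a hydroxyl group. C9, the other end, bears a methyl group and an amino group. C9-C2 forms as a new single bond between the two ends. C7-C9 drops to a single bond, C8-C2 drops to a single bond, and C7-C8 rises to a double bond. The product is a cyclobutene, and its ring of four carbons is what is new: C2 now bears its methyl group, a hydrogen and the new bond to C9, C9 bears its methyl group, its amino group and that same new bond, and the ring double bond carries the hydroxyl group on C7.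

Measured from the minimum at the reactant end of the path, the two barriers share one level, B3LYP-D3(BJ)/def2-SVP in the gas phase, which also gave geometries and harmonic frequencies; in this class one molecule passes through the saddle point. To the electronic barrier is added the change in zero-point energy, the energy that a molecule's vibrations keep even at absolute zero. The electronic barrier of this step, 48.0 kcal/mol, becomes 46.9 kcal/mol with zero-point energy: the correction amounts to -1.1 kcal/mol. Four in five of 344 counted steps of the class show a correction from -1.8 kcal/mol to -0.8 kcal/mol, median -1.3 kcal/mol; this step's correction lies inside that range. With only the electronic barrier of a further step in hand: take off 1.3 kcal/mol, keep 0.5 kcal/mol as margin; at least four of five counted steps lay inside. The rule's answer for this step is 46.7 kcal/mol, the calculated barrier 46.9 kcal/mol; they part by 0.2 kcal/mol: inside the margin.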